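Each end of the diene chain in `C/[CH:4]=[CH:5]/[CH:6]=[CH:7]/C.Fc1cccc([CH:3]=[O:9])c1>>C[C@@H:4]1[CH:5]=[CH:6][C@H:7](C)[O:9][C@H:3]1c1cccc(F)c1` carries a methyl group, one on C4 and one on C7. C3, the aldehyde carbon, bears a benzene ring with a fluorine in the meta position, and O9 is the carbonyl oxygen on C3. As drawn, from left to right, this step is a hetero-Diels-Alder reaction of a diene with a heterodienophile. Two bonds form, C4-C3 and C7-O9, and they close a six-membered ring of C3, C4, C5, C6, C7 and O9. C5-C6 rises to a double bond, C4-C5 and C6-C7 drop to single bonds, and C3-O9 drops to a single bond. The transition state is the exo one.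

From these structures one would expect the aldehyde to be an unactivated dienophile. The forecaster judged the meta fluorine only mildly withdrawing. It reasoned that the methyl groups would make the diene electron-rich. The forecaster expected no strong push-pull and no especially small orbital gap. It expected the methyl groups at C4 and C7 to add cost at the transition state. The barrier should therefore lie above that of an all-carbon case. For the overall energy, the forecaster reasoned that two pi bonds would become two sigma bonds. It thought the strong carbon-oxygen pi bond would dampen the energy released. The step should still run clearly downhill.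

The setting, unless another is named: electronic energy, ωB97M-V/def2-TZVP//B3LYP-D3(BJ)/def2-SVP, the gas phase, with a barrier measured from the separated molecules. The calculation arrives at a barrier that comes to 24.3 kcal/mol in electronic energy above the separated molecules at ωB97M-V/def2-TZVP//B3LYP-D3(BJ)/def2-SVP in the gas phase. The blind forecast of 26.0 kcal/mol for the barrier in electronic energy above the separated molecules at ωB97M-V/def2-TZVP//B3LYP-D3(BJ)/def2-SVP in the gas phase lies 1.7 kcal/mol over the calculated value and counts as a hit.

The same saddle point can be quoted in other kinds of energy. With the zero-point term, the figure is a barrier that comes to 26.1 kcal/mol in electronic energy with zero-point energy above the separated molecules at ωB97M-V/def2-TZVP//B3LYP-D3(BJ)/def2-SVP in the gas phase. Enthalpy yields a barrier that comes to 25.2 kcal/mol in enthalpy above the separated molecules at ωB97M-V/def2-TZVP//B3LYP-D3(BJ)/def2-SVP in the gas phase. The free-energy treatment then arrives at a barrier that comes to 39.1 kcal/mol in free energy (harmonic, 1 atm) above the separated molecules at ωB97M-V/def2-TZVP//B3LYP-D3(BJ)/def2-SVP in the gas phase. The treatment of low modes after Grimme places each vibration's entropy between that of a harmonic oscillator and that of a free rotor, nearer the rotor the softer the vibration, while zero-point energy and enthalpy stay harmonic. This treatment yields a barrier that comes to 40.0 kcal/mol in free energy (low modes after Grimme, 1 atm) above the separated molecules at ωB97M-V/def2-TZVP//B3LYP-D3(BJ)/def2-SVP in the gas phase. The standard state comes next, with a barrier that comes to 37.2 kcal/mol in free energy (harmonic, 1 M) above the separated molecules at ωB97M-V/def2-TZVP//B3LYP-D3(BJ)/def2-SVP in the gas phase. Its counterpart with the softened low modes is a barrier that comes to 38.1 kcal/mol in free energy (low modes after Grimme, 1 M) above the separated molecules at ωB97M-V/def2-TZVP//B3LYP-D3(BJ)/def2-SVP in the gas phase.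

The geometries can also be kept while the method is exchanged. The barrier in electronic energy above the separated molecules in the gas phase, always with the saddle point and the minima on both sides as optimised at B3LYP-D3(BJ)/def2-SVP, comes to 19.3 kcal/mol at B3LYP-D3(BJ)/def2-SVP, 22.9 kcal/mol at B3LYP-D3(BJ)/def2-TZVP, 20.0 kcal/mol at PBE0-D3(BJ)/def2-TZVP, 22.7 kcal/mol at ωB97X-D/def2-SVP and 24.3 kcal/mol at ωB97M-V/def2-TZVP. Each value can then be read against the method that produced the geometries. Set against B3LYP-D3(BJ)/def2-SVP, B3LYP-D3(BJ)/def2-TZVP//B3LYP-D3(BJ)/def2-SVP raises the barrier, counted from the separated molecules, by 3.6 kcal/mol; both barriers are in electronic energy in the gas phase. Next, set against B3LYP-D3(BJ)/def2-SVP, PBE0-D3(BJ)/def2-TZVP//B3LYP-D3(BJ)/def2-SVP moves the barrier, counted from the separated molecules, by 0.7 kcal/mol: the two values count as about the same; both barriers are in electronic energy in the gas phase. Finally, set against B3LYP-D3(BJ)/def2-SVP, ωB97X-D/def2-SVP//B3LYP-D3(BJ)/def2-SVP raises the barrier, counted from the separated molecules, by 3.4 kcal/mol; both barriers are in electronic energy in the gas phase.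

The path ends in the dihydropyran ring. The step has a reaction energy of -20.9 kcal/mol in electronic energy between the minima at the two ends of the path at ωB97M-V/def2-TZVP//B3LYP-D3(BJ)/def2-SVP in the gas phase. Its counterpart is a reaction energy of -14.6 kcal/mol in electronic energy between the minima at the two ends of the path at B3LYP-D3(BJ)/def2-SVP in the gas phase. The step also has a reaction energy of -24.0 kcal/mol in electronic energy between the separate, relaxed molecules of the two sides at ωB97M-V/def2-TZVP//B3LYP-D3(BJ)/def2-SVP in the gas phase. The blind forecast of -20.0 kcal/mol for the reaction energy in electronic energy between the separate, relaxed molecules of the two sides at ωB97M-V/def2-TZVP//B3LYP-D3(BJ)/def2-SVP in the gas phase lies 4.0 kcal/mol over the calculated value.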